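`C[C:3]#[C:9]C.CC(=O)OC[S:1][OH:2]`

The bond C3-H2 has to form, C9-S1 has to form and O2-H2 has to break in `C[C:3]#[C:9]C.CC(=O)OC[S:1][OH:2]>>CC(=O)OC[S@:1](/[C:9](C)=[CH:3]/C)=[O:2]`. As drawn, from left to right, this step is a syn addition of a sulfenic acid to an alkyne over five centres, giving the vinyl sulfoxide. One molecule is a symmetric alkyne: C3 and C9 are joined by a triple bond, and each carries one methyl group. The other is the sulfenic acid, in which S1 is bonded to O2, O2 carries H2, and the second substituent on S1 is a methylene group that links it to the alkoxy oxygen of an acetate ester. H2 passes from O2 to C3: O2-H2 breaks and C3-H2 forms. On the other alkyne carbon, C9-S1 forms. C3-C9 is drawn as a double bond in the product, and the bond between sulfur and oxygen, single in the acid, is drawn double in the sulfoxide. In the product, C9 bears S1 and a methyl group, and C3 bears the former H2 and a methyl group; H2 and S1 stand on the same side of the double bond, as do the two methyl groups. S1 bears O2, C9 and the methylene group, and is drawn as a stereocentre of one defined configuration. Nothing was optimised in a solvent model: the gas-phase geometries are kept, and the energy in such a model is computed on them as they are; one level serves throughout, B3LYP-D3(BJ)/def2-SVP, and the energies are electronic; barriers are heights above the separated molecules. The barrier of this step is 16.0 kcal/mol in the gas phase, 16.3 kcal/mol in a conductor-like polarizable continuum model of toluene, a shift of +0.3 kcal/mol with the change of medium. Across the 338 steps counted in this class, the median of the shifts is +1.8 kcal/mol, and +1.4 kcal/mol to +2.1 kcal/mol is the span of eight in ten; this step belongs to those counted and lies below that span. For a further step that belongs to this class, its barrier in the gas phase plus 1.8 kcal/mol stands for the one in the conductor-like model of toluene, plus or minus 0.4 kcal/mol (so far does the span reach from its median); the margin is as wide as the shift scatters in the class and says nothing of a model's accuracy. On the present step 16.0 kcal/mol plus 1.8 kcal/mol comes out at 17.8 kcal/mol; in the conductor-like model of toluene the calculation finds 16.3 kcal/mol, so that 1.5 kcal/mol lies between the two, outside the margin; the barrier in the gas phase, left as it is, lies 0.3 kcal/mol from the value computed in the conductor-like model of toluene: nearer than the rule's estimate.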